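At the reactant end of the path no bond has started to change, and the two molecules are still those on the left of `CC(=O)[N-:6]/[N+:7](C)=[N:2]/C.COC[CH:5]=[CH2:8]>>COC[C@H:5]1[N:6](C(C)=O)[N:7](C)[N:2](C)[CH2:8]1`. The step drawn here, read from left to right, is a 1,3-dipolar cycloaddition of an azimine to an alkene.

The azimine is `CC(=O)[N-:6]/[N+:7](C)=[N:2]/C`, a chain of three nitrogens, and I read it from the acetyl end. N6 carries the acetyl group, with the carbonyl carbon bonded straight to it, and the drawing puts a formal negative charge there. N7, the middle nitrogen, carries a methyl group and the formal positive charge. N2, at the other end of the chain, carries the second methyl group and is joined to N7 by the double bond. The two ends of the chain are therefore different: one has an acetyl group and a formal charge, the other a methyl group and no formal charge.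

The alkene is `COC[CH:5]=[CH2:8]`, allyl methyl ether. Its double bond joins C5 and C8. C8 is the bare methylene end, with two hydrogens and no other group. C5 carries one hydrogen and a methoxymethyl group, which puts the ether oxygen one carbon away from C5. That oxygen is unchanged in the drawn product.

Now for what the drawing asks of the step. N2-C8 forms, joining the methyl-bearing end of the chain to the bare methylene end of the alkene. N6-C5 forms, joining the acetyl-bearing end to the carbon with the methoxymethyl group. N2-N7 drops to a single bond, and C8-C5 drops to a single bond. Both new bonds belong to the same step, and the formal charges on N6 and N7 are gone from the drawn product.

That product is `COC[C@H:5]1[N:6](C(C)=O)[N:7](C)[N:2](C)[CH2:8]1`, a saturated five-membered ring made of C5, N6, N7, N2 and C8, with the three nitrogens in a row and the two carbons next to each other. Every group stays where it started: the acetyl group on N6, the methyl groups on N7 and N2, and the methoxymethyl group on C5. C8 is now a ring methylene, and C5 is a stereocentre, drawn with one configuration. The transition state on this path is the endo one.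

Counted from the complex of the two partners, the energies are electronic, at B3LYP-D3(BJ)/def2-SVP in the gas phase; how far a bond has come is measured by the share made of its change in Wiberg bond order from end to end of the path. 15.3 kcal/mol up to the saddle point, -28.3 kcal/mol from end to end of the path. At the saddle point N2-C8 measures 2.04 Å (bond order 0.45) and N6-C5 measures 2.15 Å (bond order 0.35). On the mean the two forming bonds have come 41% of their way at the saddle point; the 45 steps of its class computed alike show a median of 39%, eight of ten between 35% and 41%: this step lies at the upper edge of that span, within a point of its end. Of these steps the half with a reaction energy of -26.9 kcal/mol or under has its saddle points at a median of 38%, the other half at 40%: in this class the bonds have come less far at the saddle points of the more downhill steps; this step is of the more downhill half. Its class beside two others computed alike, in the order of their median reaction energies; each gives that median and the median of how far the bonds have come at the saddle points: an intramolecular Diels-Alder reaction, 166 steps: -36.3 kcal/mol, 35%; this step's class, 45 steps: -26.9 kcal/mol, 39%; a cheletropic loss of carbon monoxide from a cyclic ketone to a diene, 333 steps: +28.4 kcal/mol, 58%. Eight of ten or more of the steps of this step's class keep within 4 points of its median; allow for as much on a next step of the class; less far the more downhill that next step is.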